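`CO[C:1]1=[C:5](O[Si](C)(C)C)[CH2:8][S:9](=O)(=O)[CH2:4]1>>CO[C:1]([C:5](O[Si](C)(C)C)=[CH2:8])=[CH2:4].O=[S:9]=O`

`CO[C:1]1=[C:5](OC(C)C)[CH2:8][S:9](=O)(=O)[CH2:4]1>>CO[C:1]([C:5](OC(C)C)=[CH2:8])=[CH2:4].O=[S:9]=O`

Taken from left to right as drawn, the one reaction is a cheletropic loss of sulfur dioxide from a 3-sulfolene to a diene and so is the other.

The trimethylsiloxy member and the isopropoxy member share one kind of starting ring on the left-hand side: five atoms, running S9, C8, C5, C1, C4. S9 carries two oxygens, C8 and C4 are methylene carbons, C1 and C5 are joined by the ring's double bond, and C1 bears a methoxy group. On the right-hand side of each reaction stand two molecules: sulfur dioxide, made up of S9 and its two oxygens, and an open-chain diene with C1 and C5 at its centre and C4 and C8 as its methylene ends. The C8-S9 and C4-S9 bonds break. C5-C8 rises to a double bond, C1-C4 rises to a double bond, and C1-C5 drops to a single bond. The one group changed from member to member is the group on C5: trimethylsiloxy in the one, isopropoxy in the other. On both sides of the reaction it is joined through its oxygen to C5, an atom whose bonds change. On the left-hand side, S9 lies two bonds from C5, through C8.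

The same structures, those optimised in the gas phase, are used in both media; right-hand side less left-hand side, taken between the separate, relaxed molecules of the two sides: that is either member's reaction energy; only the medium changes; the reaction energies stay electronic and at B3LYP-D3(BJ)/def2-SVP; a difference of 1.0 kcal/mol or less is too close to call; above that, the lower reaction energy is the more negative or less positive one.

The reaction energies in the gas phase are 3.9 kcal/mol (the trimethylsiloxy member) and 2.4 kcal/mol (the isopropoxy member): the isopropoxy member is lower in reaction energy by 1.5 kcal/mol.

In a conductor-like polarizable continuum model of acetonitrile, 6.0 kcal/mol is computed as the reaction energy of the trimethylsiloxy member, 4.8 kcal/mol as that of the isopropoxy member; the two differ by 1.2 kcal/mol, with the isopropoxy member the lower.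

Run the isopropoxy member's reaction forwards and the trimethylsiloxy member's backwards, on paper: the energy of that exchange is the isopropoxy member's reaction energy less the trimethylsiloxy member's.

Putting the conductor-like model of acetonitrile in place of the gas phase shifts the trimethylsiloxy member's reaction energy by +2.1 kcal/mol and the isopropoxy member's by +2.4 kcal/mol; the difference reads -1.5 kcal/mol in the gas phase and -1.2 kcal/mol in the conductor-like model of acetonitrile and so changes by 0.3 kcal/mol.

For this class the count runs over 365 pairs, which draw on 285 reactions: by size, reaction energies shift by 3.2 kcal/mol in the median and differences change by 0.5 kcal/mol; eight in ten differences change by no more than 0.9 kcal/mol; a lower member is named in the gas phase in 269 pairs; in the conductor-like model of acetonitrile that member stays lower in 258, gives way in none, and the call is too close in 11; that count includes this pair.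

Given a further pair from this class, carry the difference in the gas phase over unchanged; eight times out of ten the difference in the conductor-like model of acetonitrile lies within 0.9 kcal/mol of that; the ranking is kept in 258 of 269 ranked pairs; single reaction energies are shifted at least twice as much, 3.2 kcal/mol against 0.5 kcal/mol in the median; agreement between the two settings is counted; the accuracy of the continuum model is a separate matter.

Held against that rule, this pair's difference changes by 0.3 kcal/mol, within the rule's 0.9 kcal/mol; and the isopropoxy member keeps the lower reaction energy from the gas phase to the conductor-like model of acetonitrile.

How often such an estimate holds was counted on some computed cases of the class; for further cases it may hold less often.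

With the geometries unchanged, a better level, ωB97M-V/def2-TZVP, gives gas-phase reaction energies of +11.8 kcal/mol for the trimethylsiloxy member and +11.2 kcal/mol for the isopropoxy member.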